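`CC(=O)[N:1]=[S@:9](c1cccnc1)[CH2:8][C:6](C)=[CH2:4]`

An acetyl group sits on the nitrogen N1 and a pyridine ring on the sulfur S9 in the reaction `CC(=O)[N:1]=[S@:9](c1cccnc1)[CH2:8][C:6](C)=[CH2:4]>>CC(=O)[N:1]([CH2:4][C:6](C)=[CH2:8])[S:9]c1cccnc1`. As drawn, from left to right, this step is a [2,3] rearrangement of an allyl sulfilimine to an N-allyl sulfenamide. In the reactant, N1 has two neighbours, the carbonyl carbon of the acetyl group and S9, and the bond to S9 is drawn double. S9 is drawn as a stereocentre with three substituents: N1, a carbon of the pyridine ring and the methylene carbon C8. The pyridine ring is attached through a carbon separated from the ring nitrogen by one atom. C8 is bonded to C6, which bears a methyl group and is drawn doubly bonded to the terminal methylene carbon C4. The atoms N1, S9, C8, C6 and C4 form an open chain with N1 and C4 at its two ends. The new bond C4-N1 forms between these ends, and C8-S9 breaks. C6-C8 rises to a double bond, and C4-C6 drops to a single bond. The bond between nitrogen and sulfur is drawn single in the product. There N1 carries three substituents: the acetyl group, S9 and C4. S9 is bonded to two atoms, N1 and the pyridine carbon, and its drawing has no stereo mark. C8 is the terminal methylene carbon of the product. Every barrier here is an electronic energy at B3LYP-D3(BJ)/def2-SVP; as its zero a barrier has the reactant at its lowest located minimum; nothing was optimised in a solvent model: the gas-phase geometries are kept, and the energy in such a model is computed on them as they are. This step's barrier stands at 11.4 kcal/mol in a conductor-like polarizable continuum model of acetonitrile and at 10.8 kcal/mol in the SMD (solvation model based on density) continuum model of acetonitrile, a shift of -0.6 kcal/mol with the change of model. Across the 70 steps counted in this class, the median shift of the barrier is -0.7 kcal/mol; eight of ten lie between -0.8 kcal/mol and -0.4 kcal/mol; this step belongs to those counted and lies within that span. When a further step of the class is taken up, the barrier in the conductor-like model of acetonitrile less 0.7 kcal/mol serves as the estimate of the one in the SMD model of acetonitrile, in most cases within 0.3 kcal/mol (so far does the span reach from its median); the margin is on the shift alone, not on how true either model is. With this step's own numbers the rule reads 11.4 kcal/mol less 0.7 kcal/mol, or 10.7 kcal/mol; in the SMD model of acetonitrile the calculation finds 10.8 kcal/mol; the gap, 0.1 kcal/mol, lies inside the margin; without the 0.7 kcal/mol of the rule the gap is 0.6 kcal/mol.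

How often such an estimate holds was counted on some computed cases of the class; for further cases it may hold less often.

On the same geometries the more reliable ωB97M-V/def2-TZVP puts this step's gas-phase barrier 12.0 kcal/mol higher than B3LYP-D3(BJ)/def2-SVP does.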